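As drawn, the diene `C/[CH:4]=[CH:8]/[CH:2]=[CH:5]/Cl` carries a methyl group on C4 and a chlorine atom on C5, its two ends, with C8 and C2 between them. The alkene partner `[CH2:3]=[CH:6]C(=O)NC` bears an N-methyl amide group on C6, and C3 is an unsubstituted methylene end. In the product `CNC(=O)[C@H:6]1[CH2:3][C@H:5](Cl)[CH:2]=[CH:8][C@@H:4]1C` a cyclohexene ring has closed. Two bonds form, C4-C6 and C5-C3. C8-C2 rises to a double bond, whereas C4-C8, C2-C5 and C6-C3 each drop to a single bond. The methyl-bearing carbon ends up next to the amide-bearing carbon, and the chlorine-bearing carbon next to the methylene carbon. At the transition state the reacting atoms form a ring of six atoms, and the path treated is the exo one, with the amide carbonyl group s-cis to the reacting double bond beside it.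

The forecaster reasoned that the diene would have to twist out of its extended form, and it thought that this cost would be part of the barrier. It reasoned that the amide carbonyl would draw electron density from the alkene, though it expected an amide to do so to a lesser degree than an ester or an aldehyde would. The forecaster judged that methyl and chlorine would polarise the diene only mildly. Substituents at both diene ends, and the methyl group beside the amide-bearing carbon, were expected to add to the barrier. For the reaction energy, the forecaster argued that trading two pi bonds for two sigma bonds should release much energy, and it expected the neighbouring methyl and amide groups to take a little of that back.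

A word on convention comes before any energy: barriers are counted from the separated molecules; unless something else is named they are given in electronic energy, in the gas phase, at ωB97M-V/def2-TZVP//B3LYP-D3(BJ)/def2-SVP. For this saddle point the calculation finds a 16.7 kcal/mol barrier in electronic energy above the separated molecules at ωB97M-V/def2-TZVP//B3LYP-D3(BJ)/def2-SVP in the gas phase. The blind forecast of 23.0 kcal/mol for the barrier in electronic energy above the separated molecules at ωB97M-V/def2-TZVP//B3LYP-D3(BJ)/def2-SVP in the gas phase came out 6.3 kcal/mol too high. Across the step, the computed result is a reaction energy of -48.4 kcal/mol in electronic energy between the separate, relaxed molecules of the two sides at ωB97M-V/def2-TZVP//B3LYP-D3(BJ)/def2-SVP in the gas phase. On that quantity, the blind forecast of -36.0 kcal/mol for the reaction energy in electronic energy between the separate, relaxed molecules of the two sides at ωB97M-V/def2-TZVP//B3LYP-D3(BJ)/def2-SVP in the gas phase came out 12.4 kcal/mol too high.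

The same stationary points can be evaluated at other levels: with the saddle point and the minima on both sides kept as optimised at B3LYP-D3(BJ)/def2-SVP, the barrier in electronic energy above the separated molecules in the gas phase comes to 9.5 kcal/mol at B3LYP-D3(BJ)/def2-SVP, 12.2 kcal/mol at M06-2X/6-31G(d), 16.1 kcal/mol at ωB97X-D/6-311+G(d,p), 13.7 kcal/mol at ωB97X-D/def2-SVP and 16.7 kcal/mol at ωB97M-V/def2-TZVP. Set against the level of the geometry, going from B3LYP-D3(BJ)/def2-SVP to M06-2X/6-31G(d)//B3LYP-D3(BJ)/def2-SVP, in electronic energy in the gas phase, raises the barrier, counted from the separated molecules, by 2.8 kcal/mol. In the same comparison, going from B3LYP-D3(BJ)/def2-SVP to ωB97X-D/def2-SVP//B3LYP-D3(BJ)/def2-SVP, in electronic energy in the gas phase, raises the barrier, counted from the separated molecules, by 4.2 kcal/mol. With the other basis set, going from B3LYP-D3(BJ)/def2-SVP to ωB97X-D/6-311+G(d,p)//B3LYP-D3(BJ)/def2-SVP, in electronic energy in the gas phase, raises the barrier, counted from the separated molecules, by 6.6 kcal/mol.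

The medium is the remaining variable. For toluene, going from the gas phase to a conductor-like polarizable continuum model of toluene at B3LYP-D3(BJ)/def2-SVP, in electronic energy, raises the barrier, counted from the separated molecules, by 1.1 kcal/mol, and going from the gas phase to the SMD (solvation model based on density) continuum model of toluene at B3LYP-D3(BJ)/def2-SVP, in electronic energy, raises the barrier, counted from the separated molecules, by 1.3 kcal/mol. For acetonitrile, going from the gas phase to a conductor-like polarizable continuum model of acetonitrile at B3LYP-D3(BJ)/def2-SVP, in electronic energy, raises the barrier, counted from the separated molecules, by 2.0 kcal/mol, and going from the gas phase to the SMD (solvation model based on density) continuum model of acetonitrile at B3LYP-D3(BJ)/def2-SVP, in electronic energy, raises the barrier, counted from the separated molecules, by 1.9 kcal/mol.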